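The case is the union of a diazo compound and an alkyne, `CC[C:2](C)=[N+:8]=[N-:6].CO[C:7]#[CH:9]>>CC[C@:2]1(C)[N:8]=[N:6][CH:9]=[C:7]1OC`. Two bonds have to be made, C2-C7 and N6-C9, and none of the bonds of the reactants has to be broken outright. C2-N8 drops to a single bond and C7-C9 drops to a double bond. N8-N6 is drawn double on both sides of the arrow; in the diazo compound N8 carries the positive formal charge and N6 the negative one, and the product is drawn with no formal charges.

The substituents tell the two ends of each partner apart. C2, the carbon end of the diazo unit, bears a methyl and an ethyl group, and N6 is the terminal nitrogen. In the alkyne, C7 bears the methoxy group and C9 bears the hydrogen. Reading the labels across the arrow, C2 is joined to the methoxy-bearing C7, and N6 is joined to the hydrogen-bearing C9. N8 and N6 already link C2 to the far end of the new chain, so a ring closes.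

The product ring has five atoms: C2, N8, N6, C9 and C7. It holds a nitrogen-nitrogen double bond and a carbon-carbon double bond, and these two are linked on one side by N6-C9 and on the other through C2. C2 carries four different groups in the product, namely methyl, ethyl, N8 and C7, and the product is drawn with one configuration at that centre. The methoxy group remains on C7, now a ring carbon, and C9 keeps its hydrogen.

At the saddle point the reacting atoms form a ring of five atoms. How high does that saddle point stand?

No structure was relaxed in a solvent: each number there rests on single points at the gas-phase geometries and is set against the gas phase; energies are electronic, at B3LYP-D3(BJ)/def2-SVP, the barrier counted from the complex of the two partners; 0.5 kcal/mol or less counts as about the same. The calculation gives this step a barrier of 11.9 kcal/mol in the gas phase. For acetonitrile, the conductor-like model raises the barrier by 1.1 kcal/mol; SMD raises it by 0.8 kcal/mol. For toluene, the conductor-like model raises the barrier by 0.6 kcal/mol; SMD raises it by 0.4 kcal/mol: the second counts as about the same as in the gas phase. Between the two solvents in the conductor-like model the barrier differs by 0.5 kcal/mol, which counts as about the same. The charges are IAO charges. The labelled atoms are C2, N8 and N6 of the diazo compound and C7 and C9 of the alkyne: at them C2-C7 and N6-C9 form, C2-N8 drops to a single bond, C7-C9 drops to a double bond, and N8-N6 is the bond drawn double on both sides. At the transition state the labelled atoms bear 0.20 e less charge, signs aside, than at the reactant end of the path. Of every 100 steps computed alike whose labelled atoms bear over 0.10 e less charge, signs aside, at the transition state, acetonitrile in the conductor-like model lowers the barrier in 31, leaves it about the same in 35 and raises it in 34: this step is one of the 34 with the higher barrier; in SMD acetonitrile raises this step's barrier.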